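`C[O:1][C@H:6](O)[C@H:2](C)[OH:8]`

Neighbouring carbons C6 and C2 carry the reacting oxygens O1 and O8 in `C[O:1][C@H:6](O)[C@H:2](C)[OH:8]>>C[O:1][C@H:2](C)[CH:6](O)[OH:8]`. The steps classed with this one are steps that start from one molecule, taken from two public data sets and computed anew; they share one pattern of bonds with it: two carbon-oxygen bonds form and two carbon-oxygen bonds break. For the class it counts which bonds change and which of them share an atom, nothing else in the molecule; no member has more than 9 non-hydrogen atoms. The reactant is a neutral hemiacetal on a chain of three carbons, with C6 at one end of the chain and a methyl group at the other. C6 is the hemiacetal carbon: it bears O1, a hydroxyl group that carries no label, and one hydrogen. O1 is the oxygen of a methoxy group, so it links C6 to a methyl carbon. The neighbouring carbon C2 bears O8, which is the oxygen of a second hydroxyl group, along with the chain methyl group and one hydrogen. Both C6 and C2 are drawn as stereocentres. The drawing exchanges the two labelled oxygens between the two carbons: C6-O1 breaks and C2-O1 forms, while C2-O8 breaks and C6-O8 forms. The product is an isomer of the reactant, a geminal diol with a methyl ether on the neighbouring carbon. C6 now bears two hydroxyl groups, O8 and the unlabelled one, beside its hydrogen, which ends its standing as a stereocentre. C2 now bears the methoxy group through O1. At the saddle point the reacting atoms C6, O8, C2 and O1 form a ring of four atoms. Both barriers count from the minimum at the reactant end of the path, at B3LYP-D3(BJ)/def2-SVP, with geometries and harmonic frequencies of that level, as an ideal gas at 298.15 K and 1 atm; in this class one molecule passes through the saddle point. From electronic to Gibbs free energy a barrier adds three changes: zero-point energy, thermal enthalpy, and entropy times minus the temperature. This step has an electronic barrier of 84.8 kcal/mol; in free energy it stands at 80.5 kcal/mol: a correction of -4.3 kcal/mol. One molecule keeps its translation and nearly all its rotation: the entropy term alone comes to -0.8 kcal/mol. Among 127 steps of this class the correction runs from -4.9 kcal/mol to -2.6 kcal/mol in four cases of five, with -3.5 kcal/mol as its median; the step told here lies inside that range. Taking 3.5 kcal/mol off the electronic barrier of each of these steps gave the one in free energy to within 1.4 kcal/mol in at least four cases in five: the margin to keep. 84.8 kcal/mol less 3.5 kcal/mol leaves 81.3 kcal/mol; computed: 80.5 kcal/mol; the gap, 0.8 kcal/mol, lies inside the margin.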